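What could be known before any calculation? The forecaster had the structures, the bonds that change, the level, the medium and the question, and it lacked every number of the calculation. The reaction as drawn is `[BH3-:4][NH3+:6].CC(C)C[C:3](C(F)(F)F)=[O:2]>>[BH2:4][NH2:6].CC(C)C[C@@H:3](C(F)(F)F)[OH:2]`. The step drawn here, read from left to right, is a transfer of two hydrogens from an amine borane to a carbonyl group. Partner A is `[BH3-:4][NH3+:6]`, which bears H6, B4, N6 and H4, and partner B is `CC(C)C[C:3](=[O:2])C(F)(F)F`, which bears O2 and C3. Reading the labels, H6-O2 and H4-C3 form, while H6-N6 and B4-H4 break. H6 moves from N6 to O2, and H4 moves from B4 to C3. The carbon C3 carries the trifluoromethyl group on one side and an isobutyl group on the other.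

The forecaster reasoned that the trifluoromethyl group would pull electron density from the carbonyl carbon. It also expected that group to lower the energy of the carbonyl antibonding orbital receiving the incoming hydrogen. The forecaster thought the isobutyl group should raise the barrier only slightly. The forecaster judged that both effects would put the barrier somewhat below that of a plain dialkyl ketone.

For the geometry, the forecaster expected the transfer of H4 to lead and the transfer of H6 to lag. It reasoned that the boron-hydrogen bond was weak and that the carbonyl carbon was the stronger electrophile. The forecaster argued that the oxygen would stay weakly basic until it had accepted negative charge from the incoming hydrogen. It expected B4-H4 to be stretched the more and H6-N6 the less. The forecaster concluded that an advanced transfer of one hydrogen and an early transfer of the other would average out to a transition state at the middle of the path.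

Before any height can be stated, the way of counting has to be fixed. Unless something else is named, an energy here is a free energy (harmonic, 1 atm) at ωB97M-V/def2-TZVP on geometries from B3LYP-D3(BJ)/def2-SVP in the gas phase, and a barrier is counted from the complex of the two partners. How high, then, is the climb? In the calculation, the barrier in free energy (harmonic, 1 atm) above the complex of the two partners in the gas phase, always with the saddle point and the minima on both sides as optimised at B3LYP-D3(BJ)/def2-SVP, comes to 7.8 kcal/mol at B3LYP-D3(BJ)/def2-SVP, 5.1 kcal/mol at PBE0-D3(BJ)/def2-SVP, 6.5 kcal/mol at PBE0-D3(BJ)/def2-TZVP, 10.5 kcal/mol at ωB97X-D/6-311+G(d,p) and 12.0 kcal/mol at ωB97M-V/def2-TZVP. The blind forecast of 18.0 kcal/mol for the barrier in free energy (harmonic, 1 atm) above the complex of the two partners at ωB97M-V/def2-TZVP//B3LYP-D3(BJ)/def2-SVP in the gas phase lies 6.0 kcal/mol over the calculated value.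

Where do the two ends of the path stand against each other? They are separated by a reaction energy of -21.0 kcal/mol in free energy (harmonic, 1 atm) between the minima at the two ends of the path at ωB97M-V/def2-TZVP//B3LYP-D3(BJ)/def2-SVP in the gas phase. Does anything stop between those ends? The path has a single stage.

The length of H6-N6 is the next thing to know, and the calculation has H6-N6 measuring 1.03 Å at the reactant end of the path and H6-N6 measuring 1.12 Å at the transition state. The forecast of 1.12 Å for H6-N6 is exactly the calculated value and counts as a hit. For B4-H4, the optimised structures give B4-H4 measuring 1.23 Å at the reactant end of the path and B4-H4 measuring 1.36 Å at the transition state. The forecast of 1.38 Å for B4-H4 is 0.02 Å longer than the calculated value and counts as a hit. And the bonds that form? The path has H6-O2 measuring 1.43 Å and H6-O2 measuring 0.97 Å at the product end of the path. On the carbon side stand H4-C3 measuring 1.41 Å at the transition state and H4-C3 measuring 1.11 Å at the product end of the path.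

What does it cost to bring each partner into shape? The electronic distortion energy of partner B at B3LYP-D3(BJ)/def2-SVP in the gas phase, 15.4 kcal/mol, is smaller than that of partner A, 16.5 kcal/mol. What do the two reshaped partners offer each other? Their contact comes to an electronic interaction energy of -37.3 kcal/mol between the two distorted partners at the transition state at B3LYP-D3(BJ)/def2-SVP in the gas phase. Which pairing of orbitals lies closer? The gap from the HOMO of partner B to the LUMO of partner A at B3LYP-D3(BJ)/def2-SVP, 7.9 eV, is larger than the gap from the HOMO of partner A to the LUMO of partner B at B3LYP-D3(BJ)/def2-SVP, 5.8 eV.

Charges and bond orders need a definition before they are quoted. Bond orders are Wiberg bond orders in the IAO basis and charges are IAO charges, at B3LYP-D3(BJ)/def2-SVP. How much charge has crossed at the saddle point? Partner A has given up 0.28 e of charge at the transition state, and partner B has taken up 0.28 e of charge at the transition state.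

Two further bonds belong to the account, with a C3-O2 bond order of 1.40 at the transition state and a B4-N6 bond order of 0.90. Now the look of the transition state, which requires each bond's progress. H6-O2 has made 26% of its change in bond order, and H4-C3 has made 42% of its change in bond order. H6-N6 has made 26% of its change in bond order, and B4-H4 has made 45% of its change in bond order. On average the four forming and breaking bonds stand at 35% of their change in bond order. The blind forecast that the transition state would be central does not hold: the transition state is early.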